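`[CH:4]#[N+:3][O-:2].C=CC(=O)[CH:7]=[CH2:5]>>C=CC(=O)[C@@H:7]1[CH:4]=[N:3][O:2][CH2:5]1`

`Br[C:4]#[N+:3][O-:2].C=CC(=O)[CH:7]=[CH2:5]>>C=CC(=O)[C@@H:7]1[C:4](Br)=[N:3][O:2][CH2:5]1`

The two reactions shown share their class: either one, taken from left to right as drawn, is a 1,3-dipolar cycloaddition of a nitrile oxide to an alkene.

One group separates the two reactions: the hydrogen member carries a hydrogen atom on C4, and the bromo member carries a bromine atom on that carbon. The left-hand side of each reaction holds two molecules. One is the nitrile oxide, in which C4 is triple-bonded to N3 and N3 is bonded to O2, with a positive formal charge on N3 and a negative one on O2. The other is a ketone with a vinyl group on each side of its carbonyl carbon; one of these vinyl groups contains C7 and its terminal methylene carbon C5. The right-hand side of each reaction holds one molecule, with a five-membered ring of C4, N3, O2, C5 and C7. In both members, two bonds are new on that side, C4-C7 and O2-C5, and no bond between the labelled atoms is gone. C4-N3 is a double bond on the right-hand side, C7-C5 drops to a single bond, and the formal charges on N3 and O2 are gone. The changed group stands on C4 on both sides, so it sits directly on an atom whose bonds change: C4 is an end of the new bond C4-C7 and of the bond C4-N3.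

Right-hand side less left-hand side, taken between the separate, relaxed molecules of the two sides: that is either member's reaction energy; the four numbers rest on the structures optimised in the gas phase; what is compared throughout is the electronic reaction energy at B3LYP-D3(BJ)/def2-SVP; two reaction energies within 1.0 kcal/mol of each other are too close to call; otherwise the more negative one is named as the lower.

The reaction energies in the gas phase are -40.2 kcal/mol (the hydrogen member) and -47.9 kcal/mol (the bromo member); the difference comes to 7.7 kcal/mol, and the lower value belongs to the bromo member.

In a conductor-like polarizable continuum model of toluene, -39.9 kcal/mol is computed as the reaction energy of the hydrogen member, -47.9 kcal/mol as that of the bromo member, so that the bromo member lies 8.0 kcal/mol lower.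

Run the bromo member's reaction forwards and the hydrogen member's backwards, on paper: the energy of that exchange is the bromo member's reaction energy less the hydrogen member's.

Between the gas phase and the conductor-like model of toluene the shifts in reaction energy are +0.3 kcal/mol for the hydrogen member, 0.0 kcal/mol for the bromo member; the difference reads -7.7 kcal/mol in the gas phase and -8.0 kcal/mol in the conductor-like model of toluene and so changes by 0.3 kcal/mol.

From 961 reactions of this class 865 pairs were formed and counted: the median shift of a reaction energy is 0.4 kcal/mol in size, the median change of a difference 0.3 kcal/mol; eight in ten differences change by 0.7 kcal/mol or less; ranking is possible in the gas phase for 624 pairs: in the conductor-like model of toluene the ranking comes out the same in 589, opposite in none, too close to call in 35; this pair is part of that count.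

In the case of one more pair from this class, the difference in the conductor-like model of toluene can be put equal to the one in the gas phase, a rule that is off by 0.7 kcal/mol or less eight times out of ten; of the 624 ranked pairs the ranking survives in 589; single reaction energies are shifted more, but less than twice as much: 0.4 kcal/mol against 0.3 kcal/mol in the median; the accuracy of the continuum model is not what these counts test.

This pair: a change of 0.3 kcal/mol in the difference, within the 0.7 kcal/mol that covers eight pairs in ten; the bromo member stays the lower member, in the gas phase and in the conductor-like model of toluene.

How often such an estimate holds was counted on some computed cases of the class; for further cases it may hold less often.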